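At the reactant end of the path I have two molecules on the page, `C/[N+:8]([CH2-:1])=[CH:4]/[C:9](C)=O` and `C[Se][CH:5]=[CH2:7]`, with no new bond drawn between them. The one with the charges is a short chain. C1 is a methylene end with a formal negative charge. N8 carries a formal positive charge and a methyl group, and it is bonded to C1 and double-bonded to C4. C4 has one hydrogen and an acetyl group, whose carbonyl carbon is C9. In the other molecule a methyl group stands on selenium, selenium is bonded to C5, and C5 is double-bonded to the terminal methylene carbon C7.

The step drawn here, read from left to right, is a 1,3-dipolar cycloaddition of an azomethine ylide to an alkene.

Matching up the ends of the two drawings, C4 goes to C5 and C1 goes to C7. Two bonds form, C4-C5 and C1-C7. C5-C7 and C4-N8 each drop to a single bond. C1 and C4 both stay on N8, and C5 stays on C7, so a ring closes. The product is `C[Se][C@H:5]1[C@@H:4]([C:9](C)=O)[N:8](C)[CH2:1][CH2:7]1`, a five-membered ring with one nitrogen in it. That nitrogen keeps its methyl group, and the drawing has no formal charges left. The acetyl group stays on C4 and the selenium group stays on C5, so these two substituents end up on neighbouring ring carbons, and both of those carbons are stereocentres as drawn.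

The drawings leave several things open. How high is the barrier? Where on the path does the transition state lie? Do C4-C5 and C1-C7 form together, or one after the other? And how much energy does the whole step release?

Throughout, the level is B3LYP-D3(BJ)/def2-SVP in the gas phase and the energies are given in electronic energy, unless something else is named; a barrier is counted from the complex of the two partners. The bond orders are of Wiberg's kind, in the IAO basis.

The two pairs of atoms to watch are C4 with C5 and C1 with C7, and for each pair I read the distance and the bond order. A good place to look at both lies on the climb to the top. In the calculation, at 25% of the stretch of the path in which the bonds change the electronic energy at B3LYP-D3(BJ)/def2-SVP in the gas phase is 7.7 kcal/mol above the complex of the two partners, with C4-C5 at 2.91 Å (bond order 0.13), C1-C7 at 2.20 Å (0.33).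

How high is the top itself? The calculation gives a barrier of 8.0 kcal/mol in electronic energy above the complex of the two partners at B3LYP-D3(BJ)/def2-SVP in the gas phase. Beside it stands a barrier of 11.7 kcal/mol in electronic energy above the complex of the two partners at ωB97M-V/def2-TZVP//B3LYP-D3(BJ)/def2-SVP in the gas phase. The optimised transition state is exo, with the acetyl carbonyl group s-cis to the reacting C4-N8 double bond. As for its place, the transition state lies at 30% of the stretch of the path in which the bonds change, and judged by how far the bond changes have come, the transition state is early.

So do the two new bonds form together, or one after the other? Along the path C4-C5 lags behind C1-C7. Each bond has its own mark on the path: C1-C7 is half changed at 33% of the stretch of the path in which the bonds change, and C4-C5 is half changed at 70% of that stretch. The path runs in one stage.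

Then I turn to the same two pairs of atoms on the other side of the top, with the new ring in mind. On the computed path, at 98% of the stretch of the path in which the bonds change the electronic energy at B3LYP-D3(BJ)/def2-SVP in the gas phase is 26.0 kcal/mol below the complex of the two partners, with C4-C5 at 1.75 Å (bond order 0.85), C1-C7 at 1.55 Å (0.98).

At 98% of that stretch the path is not yet at its end: the energy there lies 11.3 kcal/mol above the minimum at the product end of the path. The step comes with a reaction energy in electronic energy between the minima at the two ends of the path at B3LYP-D3(BJ)/def2-SVP in the gas phase that comes to -37.3 kcal/mol. On the same geometries the more reliable ωB97M-V/def2-TZVP gives this step a reaction energy of -45.4 kcal/mol.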